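Exam question: how high is the barrier of the step below, and which number does the phrase "the barrier" stand for?

In `CCC[N:4](C)C` the nitrogen N4 carries two methyl groups and a propyl chain. In `C#C[CH2:8][Br:2]` the methylene carbon C8 bears Br2 and is bonded to one carbon of the triple bond. The step as drawn is `CCC[N:4](C)C.C#C[CH2:8][Br:2]>>C#C[CH2:8][N+:4](C)(C)CCC.[Br-:2]`. The bond N4-C8 forms and the bond C8-Br2 breaks, which leaves a formal positive charge on N4 and a free bromide.

The step drawn here, read from left to right, is a Menshutkin reaction (an amine with an alkyl halide).

What would the structures lead a reader to expect? The forecaster reasoned that the triple bond would stabilise the partially positive C8 of the transition state. It thought that bromide would leave easily from a relatively weak carbon-bromine bond. The forecaster expected a barrier below that of a simple primary alkyl bromide with the same amine. It reasoned that the polar continuum should stabilise the developing charge separation. The forecaster expected the reaction to release energy in that continuum.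

One convention applies to the numbers from here on: the level is ωB97M-V/def2-TZVP//B3LYP-D3(BJ)/ma-def2-SVP (with p functions on hydrogen) in a conductor-like polarizable continuum model of acetonitrile and the energies are given in electronic energy, unless something else is named; a barrier is counted from the separated molecules; the geometries were optimised in that medium too. The calculation gives the step a 9.5 kcal/mol barrier in electronic energy above the separated molecules at ωB97M-V/def2-TZVP//B3LYP-D3(BJ)/ma-def2-SVP (with p functions on hydrogen) in a conductor-like polarizable continuum model of acetonitrile. The blind forecast of 21.0 kcal/mol for the barrier in electronic energy above the separated molecules at ωB97M-V/def2-TZVP//B3LYP-D3(BJ)/ma-def2-SVP (with p functions on hydrogen) in a conductor-like polarizable continuum model of acetonitrile lies 11.5 kcal/mol over the calculated value.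

All of the next numbers belong to one and the same saddle point, and the first thing to vary is the kind of energy. Zero-point energy is the vibrational energy that a molecule keeps even in its lowest vibrational state. With this term the step has a 10.4 kcal/mol barrier in electronic energy with zero-point energy above the separated molecules at ωB97M-V/def2-TZVP//B3LYP-D3(BJ)/ma-def2-SVP (with p functions on hydrogen) in a conductor-like polarizable continuum model of acetonitrile. Enthalpy brings a 10.6 kcal/mol barrier in enthalpy above the separated molecules at ωB97M-V/def2-TZVP//B3LYP-D3(BJ)/ma-def2-SVP (with p functions on hydrogen) in a conductor-like polarizable continuum model of acetonitrile. Free energy in the harmonic treatment brings a 21.9 kcal/mol barrier in free energy (harmonic, 1 atm) above the separated molecules at ωB97M-V/def2-TZVP//B3LYP-D3(BJ)/ma-def2-SVP (with p functions on hydrogen) in a conductor-like polarizable continuum model of acetonitrile.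

Two choices remain within free energy: the treatment of the low modes and the standard state. The low modes treated after Grimme give a 22.9 kcal/mol barrier in free energy (low modes after Grimme, 1 atm) above the separated molecules at ωB97M-V/def2-TZVP//B3LYP-D3(BJ)/ma-def2-SVP (with p functions on hydrogen) in a conductor-like polarizable continuum model of acetonitrile. A change of standard state gives a 20.0 kcal/mol barrier in free energy (harmonic, 1 M) above the separated molecules at ωB97M-V/def2-TZVP//B3LYP-D3(BJ)/ma-def2-SVP (with p functions on hydrogen) in a conductor-like polarizable continuum model of acetonitrile. Both choices applied at once give a 21.0 kcal/mol barrier in free energy (low modes after Grimme, 1 M) above the separated molecules at ωB97M-V/def2-TZVP//B3LYP-D3(BJ)/ma-def2-SVP (with p functions on hydrogen) in a conductor-like polarizable continuum model of acetonitrile.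

From where is the barrier counted? So far the count has started from the separated molecules. From a second starting point the electronic energy gives an 11.0 kcal/mol barrier in electronic energy above the complex of the two partners at ωB97M-V/def2-TZVP//B3LYP-D3(BJ)/ma-def2-SVP (with p functions on hydrogen) in a conductor-like polarizable continuum model of acetonitrile. The free energy from that point comes to a 13.7 kcal/mol barrier in free energy (harmonic, 1 M) above the complex of the two partners at ωB97M-V/def2-TZVP//B3LYP-D3(BJ)/ma-def2-SVP (with p functions on hydrogen) in a conductor-like polarizable continuum model of acetonitrile.

What remains is where the step leads. The path ends with a reaction energy of -29.7 kcal/mol in electronic energy between the minima at the two ends of the path at ωB97M-V/def2-TZVP//B3LYP-D3(BJ)/ma-def2-SVP (with p functions on hydrogen) in a conductor-like polarizable continuum model of acetonitrile. The geometry calculation has a reaction energy of -30.0 kcal/mol in electronic energy between the minima at the two ends of the path at B3LYP-D3(BJ)/ma-def2-SVP (with p functions on hydrogen) in a conductor-like polarizable continuum model of acetonitrile. The two sides show a reaction energy of -25.5 kcal/mol in electronic energy between the separate, relaxed molecules of the two sides at ωB97M-V/def2-TZVP//B3LYP-D3(BJ)/ma-def2-SVP (with p functions on hydrogen) in a conductor-like polarizable continuum model of acetonitrile. On the energy of the whole reaction, the blind forecast of -12.0 kcal/mol for the reaction energy in electronic energy between the separate, relaxed molecules of the two sides at ωB97M-V/def2-TZVP//B3LYP-D3(BJ)/ma-def2-SVP (with p functions on hydrogen) in a conductor-like polarizable continuum model of acetonitrile lies 13.5 kcal/mol over the calculated value.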